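`C[C:9]#[N+:2][CH2-:4].CO[C:8]#[C:1]C`

A methyl group sits on C9 and C4 is a methylene end in one molecule, while a methoxy group sits on C8 and a methyl group on C1 in the other: `C[C:9]#[N+:2][CH2-:4].CO[C:8]#[C:1]C>>CO[C:8]1=[C:1](C)[CH2:4][N:2]=[C:9]1C`. Between C9 and C4 stands N2, which carries the formal positive charge, and C4 carries the formal negative one. Two bonds form, C9-C8 and C4-C1, so the two ends of the alkyne are tied to the two outer carbons of the other molecule. C8-C1 and C9-N2 are each drawn triple on the left and double on the right. The product is a five-membered ring with one nitrogen in it, and a methoxy group and two methyl groups remain on its carbons. The step drawn here, read from left to right, is a 1,3-dipolar cycloaddition of a nitrile ylide to an alkyne.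

That much comes from the drawing. Before planning around this step, I want a figure for it, and I want to know what that figure carries with it. The saddle point and the minima on both sides were optimised at B3LYP-D3(BJ)/def2-SVP, and each other level here is a single point on those structures. How high is the barrier to joining these two molecules? How far apart are the figures from one level to the next? How much energy does the whole change give? For what comes next, unless something else is named, an energy here is an electronic energy at B3LYP-D3(BJ)/def2-SVP in the gas phase and a barrier is counted from the separated molecules.

Start with the shifts. Going from B3LYP-D3(BJ)/def2-SVP to B3LYP/def2-SVP//B3LYP-D3(BJ)/def2-SVP, in electronic energy in the gas phase, raises the barrier, counted from the separated molecules, by 5.8 kcal/mol. Next, going from B3LYP-D3(BJ)/def2-SVP to ωB97X-D/def2-TZVP//B3LYP-D3(BJ)/def2-SVP, in electronic energy in the gas phase, raises the barrier, counted from the separated molecules, by 4.3 kcal/mol.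

With the shifts in hand, I turn to the barriers themselves, each written down with its level beside it. The barrier in electronic energy above the separated molecules in the gas phase, always with the saddle point and the minima on both sides as optimised at B3LYP-D3(BJ)/def2-SVP, comes to 6.7 kcal/mol at B3LYP-D3(BJ)/def2-SVP, 12.5 kcal/mol at B3LYP/def2-SVP and 11.0 kcal/mol at ωB97X-D/def2-TZVP.

Now the whole change, from the two separate starting molecules to the finished ring. The calculation reports a -98.9 kcal/mol reaction energy in electronic energy between the separate, relaxed molecules of the two sides at B3LYP-D3(BJ)/def2-SVP in the gas phase. Alongside it stands a -91.6 kcal/mol reaction energy in electronic energy between the separate, relaxed molecules of the two sides at B3LYP/def2-SVP//B3LYP-D3(BJ)/def2-SVP in the gas phase. The third figure for this change is a -102.0 kcal/mol reaction energy in electronic energy between the separate, relaxed molecules of the two sides at ωB97X-D/def2-TZVP//B3LYP-D3(BJ)/def2-SVP in the gas phase.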